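Drawn as `FC(F)(F)c1cc[nH:9][c:2](=[O:6])c1.[OH2:8]>>FC(F)(F)c1cc[n:9][c:2]([OH:6])c1.[OH2:8]`, the step has to break H9-N9 and O8-H8 and has to form H9-O8 and O6-H8. In the same step C2-O6 drops to a single bond.

The step drawn here, read from left to right, is a tautomerisation by a 1,3-proton shift over one relay molecule.

Partner A is `[O:6]=[c:2]1cc(C(F)(F)F)cc[nH:9]1`, which bears H9, C2, O6 and N9, and partner B is `[OH2:8]`, which bears H8 and O8. Which groups stand at the reacting atoms? The six-membered ring holds N9 and C2 side by side, and O6 sits on C2 outside the ring. The trifluoromethyl group stands on a ring carbon that is separated from C2 by one further ring carbon, and it is bonded to none of the reacting atoms. On partner B, O8 holds H8 at the start and the former H9 at the end. Does O8 take up one proton and lose the other in separate events, or in a single passage? Does either partner hand electrons to the other? And what does the passage cost?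

What does the saddle point look like? The optimised structure has lengths of 1.21 Å for H9-O8 and 1.23 Å for O6-H8 and 1.31 Å for H9-N9 and 1.21 Å for O8-H8 at the transition state. The starting molecules have an H9-N9 distance of 1.03 Å at the reactant end of the path and an O8-H8 distance of 0.99 Å. The products have an H9-O8 distance of 0.99 Å at the product end of the path and an O6-H8 distance of 0.99 Å.

For the next question, by bond order is meant the Wiberg bond order in the IAO basis, by charge the IAO charge, at B3LYP-D3(BJ)/ma-def2-SVP (with p functions on hydrogen). How far has each bond come? On average the four forming and breaking bonds stand at 52% of their change in bond order at the transition state, and the saddle point is central. For the carbon-oxygen bond, the saddle point has a bond order of 1.28 for C2-O6 at the transition state.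

Are there separate events along the way? Along the path the bonds change in one stage. Along the path H9-O8 and O6-H8 change together, and along the path H9-N9 and O8-H8 change together.

Which partner gives electrons? The saddle point has a net charge of -0.01 e on partner A at the transition state and a net charge of 0.01 e on partner B at the transition state.

How high is the passage? For the energies, here the level is ωB97M-V/def2-TZVP//B3LYP-D3(BJ)/ma-def2-SVP (with p functions on hydrogen) in a conductor-like polarizable continuum model of water, energies are told in electronic energy with zero-point energy and a barrier is measured from the separated molecules, save where something else is named; the geometries were optimised in that medium too. The climb comes out as a barrier of 8.7 kcal/mol in electronic energy with zero-point energy above the separated molecules at ωB97M-V/def2-TZVP//B3LYP-D3(BJ)/ma-def2-SVP (with p functions on hydrogen) in a conductor-like polarizable continuum model of water.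

What does it take to bend each partner into shape? The electronic distortion energy of partner A at B3LYP-D3(BJ)/ma-def2-SVP (with p functions on hydrogen) in a conductor-like polarizable continuum model of water, 30.0 kcal/mol, is larger than that of partner B, 22.1 kcal/mol. Against this cost stands an electronic interaction energy of -41.8 kcal/mol between the two distorted partners at the transition state at B3LYP-D3(BJ)/ma-def2-SVP (with p functions on hydrogen) in a conductor-like polarizable continuum model of water.

Where does the step end? The calculation places the two products at a reaction energy of 3.8 kcal/mol in electronic energy with zero-point energy between the separate, relaxed molecules of the two sides at ωB97M-V/def2-TZVP//B3LYP-D3(BJ)/ma-def2-SVP (with p functions on hydrogen) in a conductor-like polarizable continuum model of water.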